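The ring in which the bonds change belongs to the step `C/[N+:5]([O-:6])=[CH:1]/C1CC1.C1COC([C:4]#[N:8])O1>>C[N:5]1[O:6][C:4](C2OCCO2)=[N:8][C@@H:1]1C1CC1`: at the saddle point its five atoms are C1, N5, O6, C4 and N8. As drawn, from left to right, this step is a 1,3-dipolar cycloaddition of a nitrone to a cyano group.

What can be trusted from the drawing alone? On the left, C1 carries a cyclopropyl group and a hydrogen and is doubly bonded to N5, which bears the methyl group and a formal positive charge; O6, on N5, bears the formal negative charge. In the partner, C4 is triply bonded to N8 and also bonded to a ring carbon that carries two oxygens. Two bonds form, C1-N8 and O6-C4. C1-N5 drops to a single bond, and N8-C4 drops to a double bond.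

The drawing gives no energy, so a sceptic asks where the structures of the path come from. The saddle point and the minima on both sides were optimised at B3LYP-D3(BJ)/def2-SVP; every other level here is a single point on those geometries. What has to be known next? How far does the barrier differ from level to level, and in which direction? How high is it at each level? Each answer belongs to its level and to this saddle point alone.

Energies are given in electronic energy at B3LYP-D3(BJ)/def2-SVP in the gas phase and a barrier is counted from the separated molecules, unless something else is named. Take the shifts one at a time, beginning with the first single point: from B3LYP-D3(BJ)/def2-SVP to M06-2X/6-31G(d)//B3LYP-D3(BJ)/def2-SVP the barrier, counted from the separated molecules, moves by 0.0 kcal/mol: the two values count as about the same; both barriers are in electronic energy in the gas phase. The next single point needs its own test: with B3LYP-D3(BJ)/def2-SVP as the reference, ωB97M-V/def2-TZVP//B3LYP-D3(BJ)/def2-SVP gives a barrier, counted from the separated molecules, that is 2.9 kcal/mol higher, in electronic energy in the gas phase. With the shifts in hand, what are the barriers themselves? With the saddle point and the minima on both sides kept as optimised at B3LYP-D3(BJ)/def2-SVP, the barrier in electronic energy above the separated molecules in the gas phase comes to 6.0 kcal/mol at B3LYP-D3(BJ)/def2-SVP, 6.0 kcal/mol at M06-2X/6-31G(d) and 8.9 kcal/mol at ωB97M-V/def2-TZVP.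

One question remains: what does each level give for the two ends of the step? The optimised structures yield a reaction energy that comes to -28.4 kcal/mol in electronic energy between the separate, relaxed molecules of the two sides at B3LYP-D3(BJ)/def2-SVP in the gas phase. Next stands a reaction energy that comes to -33.8 kcal/mol in electronic energy between the separate, relaxed molecules of the two sides at M06-2X/6-31G(d)//B3LYP-D3(BJ)/def2-SVP in the gas phase. The remaining single point brings a reaction energy that comes to -29.3 kcal/mol in electronic energy between the separate, relaxed molecules of the two sides at ωB97M-V/def2-TZVP//B3LYP-D3(BJ)/def2-SVP in the gas phase.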